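The structures of `CC[C:4](=[O:1])/[C:7](Br)=[C:3](/C)[O:8][Si:6](C)(C)C>>CC/[C:4]([O:1][Si:6](C)(C)C)=[C:7](\Br)[C:3](C)=[O:8]` place an ethyl group and a doubly bonded oxygen, O1, on C4, and C4 is a ketone carbon. Next to it stands C7, which carries a bromine atom and a double bond to C3. C3 bears a methyl group and the oxygen O8, and O8 in turn carries a trimethylsilyl group through Si6. The reactant is a silyl enol ether with a propanoyl group on C7. As drawn, C4 and O8 stand cis across the C7-C3 double bond. Reading along the chain gives O1, C4, C7, C3 and O8, and three carbons separate the two oxygens. Si6 is bonded to O8 and has no bond to O1 in the reactant. In the product, Si6 is bonded to O1, O8 on C3 is the carbonyl oxygen of an acetyl group, and the carbon-carbon double bond lies at C4-C7. The product is again a silyl enol ether, now with an acetyl group on C7 in place of the propanoyl group. As drawn, O1 and C3 stand cis across the C4-C7 double bond. The ethyl group stays on C4, the methyl group stays on C3, and the bromine atom stays on C7. The step carries one silyl group from oxygen to oxygen across the three-carbon chain, and the double bonds of the chain trade places. At silicon, one bond forms and one bond breaks. How high is the barrier for this shift?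

Each number in a solvent rests on single points at the gas-phase geometries, in electronic energy at B3LYP-D3(BJ)/def2-SVP, and is set against the gas phase; the barrier is counted from the minimum at the reactant end of the path; up to 0.5 kcal/mol counts as about the same. The calculation gives a barrier of 9.3 kcal/mol in the gas phase. Si6 is the one atom that changes its bonded oxygen in this step. With the conductor-like model, acetonitrile raises the barrier by 0.3 kcal/mol; toluene raises it by 0.1 kcal/mol: both count as about the same as in the gas phase. The carbon chain from C4 to C3 stays intact as drawn. With SMD, acetonitrile leaves the barrier unchanged to the tenth of a kcal/mol; toluene lowers it by 0.1 kcal/mol: both count as about the same as in the gas phase. For each solvent the two continuum models, the conductor-like one and SMD, give barriers within 0.5 kcal/mol of each other. Charges are IAO charges. The labelled atoms are the ketone oxygen O1, the chain carbons C4, C7 and C3, the silyl-bearing oxygen O8 and the silicon Si6: O1-Si6 forms, O8-Si6 breaks, C4-C7 rises to a double bond, C3-O8 rises to a double bond, O1-C4 drops to a single bond and C7-C3 drops to a single bond. The labelled atoms bear about as much charge, whatever its sign, at the transition state as at the reactant end of the path. Of every 100 steps computed alike whose labelled atoms bear about as much charge, signs aside, at the transition state, acetonitrile in the conductor-like model lowers the barrier in 51, leaves it about the same in 33 and raises it in 16: this step is one of the 33 with about the same barrier; in SMD acetonitrile leaves this step's barrier about the same.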